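`c1ccc(CC[C:1]#[CH:5])cc1.Cl[B:8](Cl)[Cl:2]>>Cl[B:8](Cl)/[C:1](CCc1ccccc1)=[CH:5]\[Cl:2]`

`FC(F)(F)OC[C:1]#[CH:5].Cl[B:8](Cl)[Cl:2]>>FC(F)(F)OC/[C:1](=[CH:5]/[Cl:2])[B:8](Cl)Cl`

Taken from left to right as drawn, the one reaction is a haloboration of an alkyne, boron and the halogen adding to one side over four centres and so is the other.

One group separates the two structures: the benzyl member has a benzyl group where the trifluoromethoxy member has a trifluoromethoxy group. On the left-hand side of each reaction stand two molecules, a terminal alkyne and boron trichloride. The alkyne's inner carbon, C1, carries a methylene carbon, and that methylene carbon bears the changed group: the benzyl group in the benzyl member, and the trifluoromethoxy group, attached through its oxygen, in the trifluoromethoxy member. On the right-hand side of each reaction stands one molecule, an alkene. Two bonds are new there: C1-B8, which puts a boron with its two remaining chlorines on C1, and C5-Cl2, which puts a chlorine on C5. One bond is gone: B8-Cl2. Between C1 and C5 the left-hand side has a triple bond and the right-hand side a double bond, with Cl2 and B8 on the same side of that double bond. On both sides of each reaction the changed group sits one atom off C1, with the methylene carbon between them.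

A reaction energy is, for both members, the difference between the separate, relaxed molecules of the two sides, left-hand side subtracted from right-hand side; a difference of 1.0 kcal/mol or less is too close to call; above that, the lower reaction energy is the more negative or less positive one; only the level changes; the reaction energies stay electronic and in the gas phase; the structures of reactants and products were optimised once, at B3LYP-D3(BJ)/def2-SVP, and both levels use them.

The benzyl member's reaction energy at B3LYP/def2-SVP amounts to -12.0 kcal/mol, the trifluoromethoxy member's to -15.8 kcal/mol; the two differ by 3.8 kcal/mol, with the trifluoromethoxy member the lower.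

At B3LYP-D3(BJ)/def2-SVP the benzyl member shows a reaction energy of -20.9 kcal/mol, the trifluoromethoxy member one of -23.1 kcal/mol; the two differ by 2.2 kcal/mol, with the trifluoromethoxy member the lower.

Run the trifluoromethoxy member's reaction forwards and the benzyl member's backwards, on paper: the energy of that exchange is the trifluoromethoxy member's reaction energy less the benzyl member's.

Putting B3LYP-D3(BJ)/def2-SVP in place of B3LYP/def2-SVP shifts the benzyl member's reaction energy by -8.9 kcal/mol and the trifluoromethoxy member's by -7.3 kcal/mol; the difference reads -3.8 kcal/mol at B3LYP/def2-SVP and -2.2 kcal/mol at B3LYP-D3(BJ)/def2-SVP and so changes by 1.6 kcal/mol.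

Within the class (33 counted pairs from 38 reactions), one reaction energy shifts by 6.6 kcal/mol and a pair's difference by 1.2 kcal/mol (median sizes); in eight pairs out of ten the difference changes by 1.8 kcal/mol at most; a lower member can be named at B3LYP/def2-SVP in 25 pairs: at B3LYP-D3(BJ)/def2-SVP the same member is lower in 21, the other in none, and the call is too close in 4; this pair was itself counted.

For a pair of the class that was not counted, take the difference at B3LYP-D3(BJ)/def2-SVP to be its value at B3LYP/def2-SVP: within 1.8 kcal/mol of that value eight times out of ten; the ranking is kept in 21 of 25 ranked pairs; one reaction energy alone shifts by 6.6 kcal/mol in the median, at least double the 1.2 kcal/mol of a difference; the accuracy of either level is not what these counts test.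

The rule, applied to this pair, misses by 1.6 kcal/mol, within the 1.8 kcal/mol allowed; and the trifluoromethoxy member keeps the lower reaction energy from B3LYP/def2-SVP to B3LYP-D3(BJ)/def2-SVP.

How often such an estimate holds was counted on some computed cases of the class; for further cases it may hold less often.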